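Here is the step for our catalytic cycle: `[Pd+:6]<-1(<-[P:5](C)(C)CCC[P:3]1(C)C)[C@@H:1]([CH2:4]c1c(O)c(O)c(Br)c(c1)-c1sc(cn1)-c1ccccc1)C(=O)OC>>[PdH+:6]<-1<-2(<-[P:5](CCC[P:3]2(C)C)(C)C)<-[CH:4](c2c(O)c(O)c(Br)c(c2)-c2sc(cn2)-c2ccccc2)=[CH:1]1C(=O)OC`. Read it from the phenyl end. The phenyl ring sits on a thiazole, at the carbon next to sulfur, and the carbon between sulfur and nitrogen of that thiazole carries a benzene ring. Around this benzene ring come bromine and then two hydroxy groups on adjacent carbons, and the ring ends at C4. C4 is bonded to C1, C1 carries a methyl ester, and C1 is the carbon on Pd6, whose other drawn neighbours are P3 and P5. The change drawn is a beta-hydride elimination at cationic palladium. The ligands of Pd6 at the start include bis(dimethylphosphino)propane. Behind structures and energies stands OrbMol v2 (a neural network potential). At the start H4 and C4 are held by Pd6 in an agostic contact that is not drawn. In the drawing Pd6-H4 forms while C4-H4 breaks; C4 joins Pd6 as part of the bound alkene. The complex is a cation with one charge, computed without a counterion.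

The forecaster saw the drawing, the type of step and a note on the start, and no number. It reasoned that H4 and C4 already leaned on Pd6, that the electron-hungry cationic metal tightened this hold, and that with the C4-H4 bond stretched only a short slide of H4 remained, which pointed to a small barrier. It judged the compact, electron-rich chelate to neither force nor hinder the motion, and it set the ester on C1, which strengthened the metal-carbon bond and weakened the emerging alkene as a donor, against the aryl group on C4, which steadied positive character there and gave a conjugated alkene. The distant bromo, hydroxy and thiazolyl groups, it thought, acted only weakly. Hydride opposite P3 looked like a poor pairing of two strong donors, and the acceptor-bearing, hindered alkene held on only moderately, so it placed the hydride-alkene form slightly uphill of the held alkyl. From that it took the top of the climb to come somewhat late, with Pd6-H4 almost at its hydride length and C4-H4 substantially stretched.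

OrbMol v2 imitates ωB97M-V/def2-TZVPD; a small network trained at this level on like steps corrected its electronic energies. Now to the energies. Barriers count from the starting form, as gas-phase electronic energy. The calculation shows a 4.5 kcal/mol barrier. One initial conformer stands behind the barrier. For the barrier the guess, 4.5 kcal/mol, equals what was computed. The second minimum sits 2.5 kcal/mol above the first. The forecast of 3.0 kcal/mol for the end minus the start ended up 0.5 kcal/mol too high. In one direction, forward or back, the barrier lies near the method's error. The electronic energies contain no zero-point energy, while a hydrogen moves in this step.

How far has H4 travelled toward the metal? At the top Pd6-H4 is 1.59 Å, at the finish 1.57 Å. On Pd6-H4 at the saddle point the forecaster offered 1.62 Å, which is 0.03 Å too long. And what of the bond it leaves? C4-H4 is 1.19 Å at the outset and 1.73 Å at the top. For C4-H4 at the saddle point the forecast was 1.50 Å, 0.23 Å too short. Turn next to the alkene taking shape between C1 and C4. Pd6-C4 is 2.33 Å at the outset and 2.30 Å at the top. C1-C4 moves from 1.50 Å through 1.41 Å at the top to 1.37 Å. At the outset Pd6-C1 is 2.05 Å, at the top 2.16 Å, at the finish 2.27 Å. Then come the two phosphorus arms. Pd6-P3 goes from 2.26 Å through 2.33 Å at the top to 2.37 Å. Pd6-P5 goes from 2.34 Å through 2.28 Å at the top to 2.24 Å. Last, look at the layout around the metal and along the alkene. On Pd6, C1 lies opposite P5 at the start and the former H4 opposite P3 at the end; rearranged forms were not computed. At the end the two groups on the bound alkene stand on opposite sides of the double bond.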